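`N#C[C:2]#[N+:5][O-:1].O=C1C=C(Cl)C(=O)[CH:10]=[CH:8]1`
`N#C[C:2]#[N+:5][O-:1].O=C1C=CC(=O)[CH:4]=[C:7]1Cl`

Let us start with what all four paths have in common. On the board stand the same two molecules: the nitrile oxide `N#C[C:2]#[N+:5][O-:1]`, with its cyano group on C2, and the chloroquinone `O=C1C=CC(=O)C(Cl)=C1`. The chain C2, N5, O1 is the part that reacts, and its two ends, C2 and O1, are what reach for the quinone. Each path takes one carbon-carbon double bond of the six-membered ring, joins C2 to one of its carbons and O1 to the other, and closes a new five-membered ring. Two bonds form in every path. The ring double bond that is attacked drops to a single bond, and the C2-N5 triple bond drops to a double bond. At the transition state the reacting atoms form a ring of five atoms, on each of the four paths.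

Now the fork. The ring holds two carbon-carbon double bonds, and the chlorine stands on one of them. Each double bond can take the nitrile oxide in two orientations, so we have four paths to follow. Let us call the carbons of the double bond that bears only hydrogens C8 and C10, as in `O=C1C=C(Cl)C(=O)[CH:10]=[CH:8]1`. The carbons of the other double bond are C7, which holds the chlorine, and C4, as in `O=C1C=CC(=O)[CH:4]=[C:7]1Cl`. Path 1 forms C2-C8 and O1-C10, and leads to `N#C[C:2]1=[N:5][O:1][C@@H:10]2C(=O)C(Cl)=CC(=O)[C@H:8]12`. Path 2 forms C2-C10 and O1-C8, and leads to `N#C[C:2]1=[N:5][O:1][C@H:8]2C(=O)C=C(Cl)C(=O)[C@@H:10]12`. Path 3 forms C2-C7 and O1-C4, and leads to `N#C[C:2]1=[N:5][O:1][C@@H:4]2C(=O)C=CC(=O)[C@:7]12Cl`. Path 4 forms C2-C4 and O1-C7, and leads to `N#CC1=NO[C@@]2(Cl)C(=O)C=CC(=O)[C@@H]12`.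

What is open? What do the two new bonds measure at each transition state? How high is each barrier? Does it matter which double bond is attacked, and does it matter which way round the nitrile oxide lies?

Take path 1. The optimised structure has C2-C8 at 2.17 Å and O1-C10 at 2.31 Å at the transition state of path 1. Turning the nitrile oxide round on the same double bond, we meet C2-C10 at 2.18 Å and O1-C8 at 2.29 Å at the transition state of path 2. Moving to the chlorine-bearing double bond, we find C2-C7 at 2.15 Å and O1-C4 at 2.23 Å at the transition state of path 3. Its partner orientation has C2-C4 at 2.12 Å and O1-C7 at 2.40 Å at the transition state of path 4. Before we read these as progress, we fix our conventions: charges are IAO charges and bond orders are Wiberg bond orders in the IAO basis, at B3LYP-D3(BJ)/def2-SVP. As for the position of these saddle points, the transition state is early in all four paths.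

Now the heights. Energies are given in electronic energy at ωB97M-V/def2-TZVP//B3LYP-D3(BJ)/def2-SVP in the gas phase, unless something else is named, and a barrier is counted from the separated molecules. Placed on one energy axis, the four transition states stand in rising order of the barrier in electronic energy above the separated molecules at ωB97M-V/def2-TZVP//B3LYP-D3(BJ)/def2-SVP in the gas phase: path 1, 12.8 kcal/mol, and path 2, 13.0 kcal/mol, and path 4, 13.5 kcal/mol, about the same; path 3, 16.2 kcal/mol. For the two orientations on C8-C10, the barrier in electronic energy above the separated molecules at ωB97M-V/def2-TZVP//B3LYP-D3(BJ)/def2-SVP in the gas phase of path 1 and that of path 2 lie 0.2 kcal/mol apart, which counts as about the same. Path 1 and path 2 lie too close to name a winner. Setting path 4 beside path 1, the barrier in electronic energy above the separated molecules at ωB97M-V/def2-TZVP//B3LYP-D3(BJ)/def2-SVP in the gas phase of path 4 and that of path 1 lie 0.7 kcal/mol apart, which counts as about the same. For path 3 beside path 1, the barrier in electronic energy above the separated molecules at ωB97M-V/def2-TZVP//B3LYP-D3(BJ)/def2-SVP in the gas phase of path 3 lies 3.4 kcal/mol above that of path 1.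

Where do the transition states differ? Path 4 puts the chlorine on the carbon that O1 is reaching for. Which of its two new bonds has come further? C2-C4 is further along than O1-C7 at the transition state of path 4.

What charge do the two ring carbons carry at each saddle point? Path 1 has -0.18 e on C8 at the transition state of path 1 and -0.13 e on C10. Path 2 has -0.18 e on C10 at the transition state of path 2 and -0.13 e on C8. Path 3, with the chlorine on the carbon meeting C2, has -0.06 e on C7 at the transition state of path 3 and -0.13 e on C4. Path 4 has -0.19 e on C4 at the transition state of path 4 and -0.02 e on C7.

And the products? The four line up in rising order of the reaction energy in electronic energy between the separate, relaxed molecules of the two sides at ωB97M-V/def2-TZVP//B3LYP-D3(BJ)/def2-SVP in the gas phase: path 4, -41.5 kcal/mol, and path 1, -40.8 kcal/mol, and path 2, -40.5 kcal/mol, about the same; path 3, -36.6 kcal/mol.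

One more look at the barriers, now at the level of the geometries. Path 1 has a barrier on path 1 of 9.4 kcal/mol in electronic energy above the separated molecules at B3LYP-D3(BJ)/def2-SVP in the gas phase. Path 2 comes to a barrier on path 2 of 9.6 kcal/mol in electronic energy above the separated molecules at B3LYP-D3(BJ)/def2-SVP in the gas phase. Path 3 shows a barrier on path 3 of 12.9 kcal/mol in electronic energy above the separated molecules at B3LYP-D3(BJ)/def2-SVP in the gas phase. Path 4 has a barrier on path 4 of 9.9 kcal/mol in electronic energy above the separated molecules at B3LYP-D3(BJ)/def2-SVP in the gas phase.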